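`CC(C)C[C:2]1=[C:8](Cl)[C:9](=[O:7])[C:5](=[O:3])[O:6]1>>CC(C)C[C:2]([C:8](Cl)=[C:9]=[O:7])=[O:6].[C-:5]#[O+:3]`

`CC(=O)c1ccc([C:2]2=[C:8](Cl)[C:9](=[O:7])[C:5](=[O:3])[O:6]2)cc1>>CC(=O)c1ccc([C:2]([C:8](Cl)=[C:9]=[O:7])=[O:6])cc1.[C-:5]#[O+:3]`

As drawn, from left to right, either reaction is a loss of carbon monoxide from a furan-2,3-dione to an alpha-oxoketene.

The isobutyl member and the 4-acetylphenyl member share one reacting core, and its atoms carry the same labels in both. Each reactant holds a five-membered ring of four carbon atoms and one oxygen atom. Around that ring, O6 is bonded to C2, C2 carries a double bond to C8, and single bonds link C8 to C9, C9 to C5 and C5 to O6. Chlorine sits on C8; O7 is a carbonyl oxygen on C9, and O3 is a carbonyl oxygen on C5. In both reactions two bonds break, O6-C5 and C5-C9, and the ring opens. Between atoms not already bonded, no bond forms. The O6-C2 bond rises to a double bond, the C8-C2 bond drops to a single bond, the C9-C8 bond rises to a double bond, and the C5-O3 bond rises to a triple bond. The one group that is changed stands on C2. In the isobutyl member it is an isobutyl group, joined to C2 through its methylene carbon; in the 4-acetylphenyl member it is a benzene ring joined directly to C2, with an acetyl group para to that link. C2 is an end of neither breaking bond; it is the neighbour of O6, which is an end of O6-C5. The products are carbon monoxide, made up of C5 and O3, and an alpha-oxoketene that holds the changed group on its ketone carbon C2, the chlorine on C8 and the ketene unit running from C8 through C9 to O7.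

Electronic energy and the level B3LYP-D3(BJ)/def2-SVP hold for every barrier here; the geometries come from the gas phase for both media; no lower barrier is named where the two lie within 1.0 kcal/mol; either member's barrier starts from the reactant at its lowest located minimum. In the gas phase the calculation gives 31.3 kcal/mol for the isobutyl member and 35.0 kcal/mol for the 4-acetylphenyl member; the isobutyl member's is the lower by 3.7 kcal/mol. The isobutyl member's barrier stands at 34.9 kcal/mol and the 4-acetylphenyl member's at 37.7 kcal/mol in a conductor-like polarizable continuum model of acetonitrile, a gap of 2.8 kcal/mol with the isobutyl member as the lower. The isobutyl member's barrier moves by +3.6 kcal/mol from the gas phase to the conductor-like model of acetonitrile, the 4-acetylphenyl member's by +2.7 kcal/mol; the gap, the 4-acetylphenyl member's barrier less the isobutyl member's, goes from +3.7 kcal/mol to +2.8 kcal/mol: a move of 0.9 kcal/mol. Across 345 counted pairs of 238 reactions in this class, a single barrier moves by a median of 3.0 kcal/mol, the gap of a pair by a median of 0.4 kcal/mol, signs left aside; eight of ten gaps keep within 0.9 kcal/mol; of the 196 pairs whose gap is called in the gas phase, the order is kept in the conductor-like model of acetonitrile by 183, turned round by none and too close to call for 13; this pair is one of those counted. Turning to a further pair of the class, carry the gap over from the gas phase to the conductor-like model of acetonitrile unchanged and allow 0.9 kcal/mol, which covers eight cases of ten; against a gap's 0.4 kcal/mol, a barrier's own median move is 3.0 kcal/mol: twice as much or more; what is counted is how the change of medium carries through a pair, not the error of the continuum model. Here the gap moves by 0.9 kcal/mol and so lies within the 0.9 kcal/mol that eight of ten keep; the order of the two holds, with the isobutyl member the lower in the gas phase as in the conductor-like model of acetonitrile.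

How often such an estimate holds was counted on some computed cases of the class; for further cases it may hold less often.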